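`CC(C)(C)[C:5](=[CH2:3])/[CH:1]=[CH:6]\[CH:2]=[CH:11]/[CH3:8]`

Start with the two ends of the chain. A tert-butyl group sits on C5, and C5 carries the methylene end C3 through a double bond; at the other end stands the methyl carbon C8, bonded to C11, and one of its hydrogens is named H8: `CC(C)(C)[C:5](=[CH2:3])/[CH:1]=[CH:6]\[CH:2]=[CH:11]/[CH3:8]>>CC(C)(C)/[C:5]([CH3:3])=[CH:1]/[CH:6]=[CH:2]\[CH:11]=[CH2:8]`. The step drawn here, read from left to right, is a [1,7]-sigmatropic hydrogen shift.

What is the reactant? It is an open chain of seven carbons, C3, C5, C1, C6, C2, C11 and C8, and you can read it as a conjugated triene with a methyl group at one terminus. Its three double bonds are C3-C5, C1-C6 and C2-C11, with single bonds between them. The inner two, C1-C6 and C2-C11, are drawn cis, with the chain carbons on the same side of each. What do the atoms bear? C1, C6, C2 and C11 carry one hydrogen each, C3 carries two, C8 carries three, and C5 carries none: its third neighbour is the central carbon of the tert-butyl group.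

Which bonds must change? The H8-C8 bond breaks and the H8-C3 bond forms. Count along the chain from C8 to C3 and you pass five carbons, C11, C2, C6, C1 and C5, which gives the seven atoms of the shift. All six carbon-carbon links between the two termini change their order. C8-C11, C2-C6 and C1-C5 each rise to a double bond; C11-C2, C6-C1 and C5-C3 each drop to a single bond. The tert-butyl group stays on C5, and its own bonds stand outside these changes.

And the product? C3 is now a methyl carbon on C5, and C8 is a new methylene end, double-bonded to C11. In the new double bond C1-C5, the tert-butyl group is drawn trans to C6 and C3 is drawn cis to it, and the new double bond C2-C6 is drawn cis.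

Both barriers count from the reactant at its lowest located minimum, at B3LYP-D3(BJ)/def2-SVP, with geometries and harmonic frequencies of that level, as an ideal gas at 298.15 K and 1 atm; in this class one molecule passes through the saddle point. The Gibbs free energy of activation is the electronic barrier plus the changes in zero-point energy and thermal enthalpy, plus the entropy term, which is minus the temperature times the change in entropy. The barrier goes from 20.6 kcal/mol in electronic energy to 20.1 kcal/mol in free energy: by -0.5 kcal/mol. Over 333 counted reactions of the class: a median of -0.6 kcal/mol, -1.4 kcal/mol to 0.0 kcal/mol for four in five; here it lies inside that range. For a further reaction of the class: its electronic barrier less 0.6 kcal/mol, margin 0.8 kcal/mol: enough in at least four of five counted reactions. What the median correction gives here, 20.0 kcal/mol, misses the computed 20.1 kcal/mol by 0.1 kcal/mol: inside the margin. With the geometries unchanged, a better level, ωB97M-V/def2-TZVP, gives this step an electronic barrier of 27.7 kcal/mol.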